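Start with the groups that sit on the reacting atoms, and keep your eye on the ring to the left of the arrow: `O=[c:4]1[o:6][c:7](-c2ccc(-c3ccncc3)cc2)[n:5][s:2]1>>O=[C:4]=[O:6].c1cc(-c2ccc([C:7]#[N+:5][S-:2])cc2)ccn1`. As drawn, from left to right, this step is a loss of carbon dioxide from a 1,3,4-oxathiazol-2-one to a nitrile sulfide.

What do you find on the left? You have one molecule, built on a five-membered ring of two carbons, one oxygen, one nitrogen and one sulfur. C4 stands between O6 and S2 and carries a carbonyl oxygen outside the ring. C7 stands between O6 and N5 and carries a benzene ring. That benzene ring bears a pyridine ring at its para position, joined through the pyridine carbon para to the pyridine nitrogen. S2 and N5 carry no substituent: each has only its two neighbours in the ring.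

And on the right? You now have two separate molecules. One is carbon dioxide, made up of C4, O6 and the carbonyl oxygen, with C4 at its centre. The other is the nitrile sulfide, an open chain of C7, N5 and S2, with the benzene ring on C7 at one end and S2 at the other.

Which bonds are gone? Two bonds break, C7-O6 and S2-C4. Which bonds are new? You find no bond between two atoms that were unbonded on the left. C4-O6 rises to a double bond, and C7-N5 is drawn as a triple bond in the nitrile sulfide. That chain carries formal charges, plus on N5 and minus on S2.

Only the level of the energy changes: the geometries are those of B3LYP-D3(BJ)/def2-SVP; each reaction energy is taken between the separate, relaxed molecules of the two sides; electronic energies in the gas phase are used throughout. At B3LYP-D3(BJ)/def2-SVP this step's reaction energy is 14.6 kcal/mol; at B3LYP-D3(BJ)/def2-TZVP it is 11.6 kcal/mol: the reaction energy shifts by -3.0 kcal/mol. In this class, with 261 steps counted, the same change of level shifts the reaction energy by -2.9 kcal/mol in the median, by -3.2 kcal/mol to -2.2 kcal/mol in eight of ten; among those counted, this step lies inside that span. As to a further step of the class, the reaction energy at B3LYP-D3(BJ)/def2-TZVP is estimated as the one at B3LYP-D3(BJ)/def2-SVP less 2.9 kcal/mol, allowing 0.7 kcal/mol, that span's farthest reach from its median; the margin is on the shift between the two levels alone, not on how accurate either level is. On this step: 14.6 kcal/mol less 2.9 kcal/mol gives 11.7 kcal/mol; the calculation at B3LYP-D3(BJ)/def2-TZVP has 11.6 kcal/mol, 0.1 kcal/mol away, inside the margin. For steps of this kind the more reliable ωB97M-V/def2-TZVP puts the reaction energy about 10 kcal/mol higher than B3LYP-D3(BJ)/def2-TZVP does, which would make it about +22 kcal/mol for this step.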